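`c1ccc([C@H:3]([F:4])[CH2:5][SiH3:8])nc1>>[F:4][SiH3:8].c1ccc([CH:3]=[CH2:5])nc1`

`C1CC([C@@H:3]([F:4])[CH2:5][SiH3:8])C1>>[F:4][SiH3:8].C1CC([CH:3]=[CH2:5])C1`

Taken from left to right as drawn, the one reaction is a four-centre beta-elimination of a 2-substituted ethylsilane and so is the other.

The same two-carbon chain stands on the left-hand side of the 2-pyridyl member and of the cyclobutyl member: C3 bears F4 and one hydrogen, and C5, a methylene carbon bonded to C3, bears the silyl group through Si8. The left-hand side of each member is this one molecule, and the right-hand side consists of two molecules. One of the two is fluorosilane, the same product in both members, in which F4 is bonded to Si8. The other is an alkene built from C3, C5 and the group on C3. Si8-F4 forms as a new bond, while Si8-C5 and C3-F4 break. C5-C3 rises to a double bond. The one group that is changed is the substituent on C3. In the 2-pyridyl member it is a pyridine ring, bonded to C3 through the ring carbon next to the ring nitrogen; in the cyclobutyl member it is a four-membered ring of carbon atoms, bonded to C3 through one ring carbon. On the left-hand side this group sits on C3, an atom whose bonds change, with C5 next along the chain and Si8 further off. On the right-hand side it sits on C3 of the alkene, and the fluorosilane carries no part of it.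

One definition serves both members: right-hand side less left-hand side, taken between the separate, relaxed molecules of the two sides; what is compared throughout is the reaction energy at B3LYP-D3(BJ)/def2-SVP in the gas phase; lower means more negative or less positive, and a lower member is named only where the two differ by more than 1.0 kcal/mol; neither kind of energy has structures of its own: structures and harmonic frequencies are those of B3LYP-D3(BJ)/def2-SVP; the conditions behind a free energy are an ideal gas at 1 atm for each molecule, and 298.15 K; one molecule ends as two in both reactions: translation and rotation are gained at the cost of vibration, a gain of entropy that the free energy counts and the electronic energy does not.

In electronic energy the 2-pyridyl member shows a reaction energy of -7.3 kcal/mol, the cyclobutyl member one of -4.5 kcal/mol; the difference comes to 2.8 kcal/mol, and the lower value belongs to the 2-pyridyl member.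

The reaction energies in free energy are -20.8 kcal/mol (the 2-pyridyl member) and -18.0 kcal/mol (the cyclobutyl member); the difference comes to 2.8 kcal/mol, and the lower value belongs to the 2-pyridyl member.

Run the cyclobutyl member's reaction forwards and the 2-pyridyl member's backwards, on paper: the energy of that exchange is the cyclobutyl member's reaction energy less the 2-pyridyl member's.

The step from electronic energy to free energy changes the reaction energy of the 2-pyridyl member by -13.5 kcal/mol and that of the cyclobutyl member by -13.5 kcal/mol: the difference stays at +2.8 kcal/mol, the same to the tenth.

In this class, where 104 pairs of 88 reactions are counted, by size, reaction energies shift by 13.4 kcal/mol in the median and differences change by 0.4 kcal/mol; eight in ten differences change by no more than 0.7 kcal/mol; ranking is possible in electronic energy for 73 pairs: in free energy the ranking comes out the same in 70, opposite in none, too close to call in 3; this pair is part of that count.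

For a pair of the class that was not counted, the difference in electronic energy serves as the estimate in free energy, to within 0.7 kcal/mol eight times out of ten; in 70 of the 73 ranked pairs the lower member stays the same; for a single reaction energy the median shift is 13.4 kcal/mol, two times the difference's 0.4 kcal/mol or more; what is measured is the change of the kind of energy, not the error of the harmonic treatment.

The rule holds exactly here: the difference is the same to the tenth at both settings; and the 2-pyridyl member keeps the lower reaction energy from electronic energy to free energy.

How often such an estimate holds was counted on some computed cases of the class; for further cases it may hold less often.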